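Student: How does `CS[C:2]([N-:1][N+:3]#[C:5]C)=[O:8]>>CS[c:2]1[n:1][n:3][c:5](C)[o:8]1` get from an open chain to a ring, and what does that cost?

Tutor: One bond has to form, C5-O8, and as drawn none has to break. The drawing also rewrites the bonds around it: N1-C2 rises to a double bond, C2-O8 drops to a single bond, and C5-N3 goes from triple to double. As drawn, from left to right, this step is a ring closure of an N-acyl nitrile imine to a 1,3,4-oxadiazole.

Now look at what sits on the reacting atoms. C5 stands at one end of the chain, where it carries a methyl group and is triply bonded to N3. N3 bears the formal positive charge. Its neighbour N1 bears the formal negative charge and links N3 to C2. C2 holds the carbonyl oxygen O8 and the sulfur of the methylthio group. So O8 has to bond to C5 at the other end of the chain, and the atoms O8, C2, N1, N3 and C5 close on themselves. The product is a five-membered ring, with the methyl group on one ring carbon and the methylthio group on the other.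

That leaves several questions open. How close are O8 and C5 at the transition state? How much of the rewriting has happened there? Does charge pass between the two atoms as they meet? How high is the barrier, and where does the step end?

Take the distance to begin with. The optimised structure has C5-O8 at 2.27 Å at the transition state. The ring has C5-O8 at 1.37 Å at the product end of the path.

To judge how much has happened, we need a convention: charges are IAO charges and bond orders are Wiberg bond orders in the IAO basis, at B3LYP-D3(BJ)/def2-SVP. The forming bond has a C5-O8 bond order of 0.22 at the transition state, and C5-O8 has covered 17% of the way to its product bond order. Around it, the structure shows an N1-C2 bond order of 1.22, a C5-N3 bond order of 2.25 and a C2-O8 bond order of 1.58. The saddle point is early, and along the path the bonds change in one stage.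

What about the charge on the two atoms that meet? The reactant has C5 with a charge of 0.11 e at the reactant end of the path and O8 with a charge of -0.47 e. Beside these stand C5 with a charge of 0.19 e at the transition state and O8 with a charge of -0.46 e.

Now for the energy. What follows is electronic energy at ωB97M-V/def2-TZVP on geometries from B3LYP-D3(BJ)/def2-SVP in the gas phase wherever nothing else is named, with each barrier counted from the minimum at the reactant end of the path. How high is the climb? The calculation finds a 5.2 kcal/mol barrier in electronic energy above the minimum at the reactant end of the path at ωB97M-V/def2-TZVP//B3LYP-D3(BJ)/def2-SVP in the gas phase. And where does the step end, once the ring is closed? The path finishes with a reaction energy in electronic energy between the minima at the two ends of the path at ωB97M-V/def2-TZVP//B3LYP-D3(BJ)/def2-SVP in the gas phase that comes to -36.3 kcal/mol.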